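`CCC(=O)[C:1]1=[CH:3][O:5][C:8]1(C)C>>CCC(=O)[C:1]([CH:3]=[O:5])=[C:8](C)C`

`COc1ccccc1[C:1]1=[CH:3][O:5][C:8]1(C)C>>COc1ccccc1[C:1]([CH:3]=[O:5])=[C:8](C)C`

One class holds both reactions shown: taken from left to right as drawn, either one is a four-electron ring opening of a 2H-oxete.

The single change between the two structures is the group on C1: the propanoyl member has a propanoyl group there, the 2-methoxyphenyl member a 2-methoxyphenyl group. Left-hand side, both members: a four-membered ring with one oxygen in it. Going round that ring: C1, C3, O5, C8, and back to C1. The ring double bond lies between C1 and C3, C3 carries one hydrogen, and C8 carries two methyl groups. Right-hand side, both members: no ring, but an open chain in which C1 is bonded to C3 and C8, and O5 is the aldehyde oxygen on C3.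

Bonds, told once for both: O5-C8 breaks. O5-C3 rises to a double bond, and C1-C8 rises to a double bond. C3-C1 drops to a single bond.

The changed group sits on C1 on each side, directly on an atom whose bonds change. The propanoyl group is attached through its carbonyl carbon. The 2-methoxyphenyl group is attached through a benzene ring carbon, and its methoxy group stands on the neighbouring ring carbon.

A difference of 1.0 kcal/mol or less is too close to call; above that, the lower reaction energy is the more negative or less positive one; one definition serves both members: right-hand side less left-hand side, taken between the reactant and the product, each at its lowest located minimum; the reaction energies compared are electronic ones, from the single level B3LYP-D3(BJ)/def2-SVP; the structures of reactants and products were optimised once, in the gas phase, and both media use them.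

The propanoyl member has a reaction energy of -16.0 kcal/mol in the gas phase, the 2-methoxyphenyl member one of -18.2 kcal/mol, so that the 2-methoxyphenyl member lies 2.2 kcal/mol lower.

For the reaction energy in a conductor-like polarizable continuum model of toluene the calculation returns -16.5 kcal/mol for the propanoyl member and -18.5 kcal/mol for the 2-methoxyphenyl member; the two differ by 2.0 kcal/mol, with the 2-methoxyphenyl member the lower.

The difference, the 2-methoxyphenyl member's reaction energy less the propanoyl member's, is itself a reaction energy: that of a formal exchange, the 2-methoxyphenyl member's reaction run forwards and the propanoyl member's run backwards.

As the medium changes, the propanoyl member's reaction energy shifts by -0.5 kcal/mol, the 2-methoxyphenyl member's by -0.3 kcal/mol; with its sign, the difference is -2.2 kcal/mol before and -2.0 kcal/mol after the change, 0.2 kcal/mol apart.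

For 368 pairs from 264 reactions of the class, this change of medium shifts a reaction energy by 0.5 kcal/mol and the difference within a pair by 0.3 kcal/mol, median sizes; in eight pairs out of ten the difference changes by at most 0.6 kcal/mol; a lower member is named in the gas phase in 303 pairs; in the conductor-like model of toluene that member stays lower in 295, gives way in none, and the call is too close in 8; this pair was itself counted.

For one more pair from the class, take the difference as it stands in the gas phase and use that value in the conductor-like model of toluene: eight pairs out of ten stay within 0.6 kcal/mol; of the 303 ranked pairs the ranking survives in 295; for a single reaction energy the median shift is 0.5 kcal/mol, above the difference's 0.3 kcal/mol yet under two times that; the counts compare one setting with the other and give no verdict on the continuum model.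

For this pair the rule is off by 0.2 kcal/mol, a miss within the 0.6 kcal/mol that covers eight pairs in ten; and the 2-methoxyphenyl member keeps the lower reaction energy from the gas phase to the conductor-like model of toluene.

How often such an estimate holds was counted on some computed cases of the class; for further cases it may hold less often.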